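I start with the drawing: `O=C1CC[N+:5](=[CH2:6])[N-:8]1.CC(C)O[CH:2]=[CH2:1]>>CC(C)O[C@@H:2]1[N:8]2C(=O)CC[N:5]2[CH2:6][CH2:1]1`. C2 carries the isopropoxy oxygen. C1 is the unsubstituted methylene end of the alkene. C6 is a methylene end too, double-bonded to the positive N5. The negative N8 is bonded to N5 and to the carbonyl carbon. That ring has five members: two nitrogens, the carbonyl carbon and two methylene groups. Two bonds must form, C6-C1 and N8-C2. C6-N5 drops to a single bond, and C1-C2 drops to a single bond.

The step drawn here, read from left to right, is a 1,3-dipolar cycloaddition of an azomethine imine to an alkene.

What would one expect from the structures alone? The forecaster reasoned that the carbonyl would spread charge away from N8. It reasoned that disrupting this stabilised dipole should cost energy. The barrier should then lie a little above that of the most reactive unstabilised dipoles. The forecaster reasoned that two sigma bonds replace two pi bonds, so the reaction energy should be strongly negative. Lost delocalisation in the dipole should temper that somewhat.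

I commit to the barrier now. Unless something else is named, an energy here is an electronic energy at ωB97M-V/def2-TZVP on geometries from B3LYP-D3(BJ)/def2-SVP in the gas phase and a barrier is counted from the separated molecules. I begin with the bare electronic energy, and the calculation gives a 4.3 kcal/mol barrier at ωB97M-V/def2-TZVP//B3LYP-D3(BJ)/def2-SVP in the gas phase, in electronic energy, above the separated molecules. The blind forecast of 14.0 kcal/mol for the barrier in electronic energy above the separated molecules at ωB97M-V/def2-TZVP//B3LYP-D3(BJ)/def2-SVP in the gas phase turned out 9.7 kcal/mol too high.

I move on one kind of energy at a time. Zero-point energy comes next, and I get a 5.7 kcal/mol barrier at ωB97M-V/def2-TZVP//B3LYP-D3(BJ)/def2-SVP in the gas phase, in electronic energy with zero-point energy, above the separated molecules. The enthalpy of activation is the heat content of the saddle point minus that of the starting molecules, with zero-point and thermal motion included. For it I note a 5.2 kcal/mol barrier at ωB97M-V/def2-TZVP//B3LYP-D3(BJ)/def2-SVP in the gas phase, in enthalpy, above the separated molecules. Free energy brings an 18.6 kcal/mol barrier at ωB97M-V/def2-TZVP//B3LYP-D3(BJ)/def2-SVP in the gas phase, in free energy (harmonic, 1 atm), above the separated molecules. The treatment of the low modes is the next choice, and here I find a 19.3 kcal/mol barrier at ωB97M-V/def2-TZVP//B3LYP-D3(BJ)/def2-SVP in the gas phase, in free energy (low modes after Grimme, 1 atm), above the separated molecules. Then I change the standard state and reach a 16.7 kcal/mol barrier at ωB97M-V/def2-TZVP//B3LYP-D3(BJ)/def2-SVP in the gas phase, in free energy (harmonic, 1 M), above the separated molecules. With both choices made, I settle on a 17.4 kcal/mol barrier at ωB97M-V/def2-TZVP//B3LYP-D3(BJ)/def2-SVP in the gas phase, in free energy (low modes after Grimme, 1 M), above the separated molecules.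

Now the zero. Everything so far starts from the separated molecules. The two partners can also meet in a complex, and that minimum is a starting point of its own. From it I get a 13.3 kcal/mol barrier at ωB97M-V/def2-TZVP//B3LYP-D3(BJ)/def2-SVP in the gas phase, in electronic energy, above the complex of the two partners. Staying with that complex, I turn to free energy and find a 15.4 kcal/mol barrier at ωB97M-V/def2-TZVP//B3LYP-D3(BJ)/def2-SVP in the gas phase, in free energy (low modes after Grimme, 1 M), above the complex of the two partners.

Now to where the step leads. The path closes with a reaction energy of -38.7 kcal/mol at ωB97M-V/def2-TZVP//B3LYP-D3(BJ)/def2-SVP in the gas phase, in electronic energy, between the minima at the two ends of the path. The geometry level by itself gives a reaction energy of -34.3 kcal/mol at B3LYP-D3(BJ)/def2-SVP in the gas phase, in electronic energy, between the minima at the two ends of the path. The two sides stand at a reaction energy of -47.6 kcal/mol at ωB97M-V/def2-TZVP//B3LYP-D3(BJ)/def2-SVP in the gas phase, in electronic energy, between the separate, relaxed molecules of the two sides. The blind forecast of -36.0 kcal/mol for the reaction energy in electronic energy between the separate, relaxed molecules of the two sides at ωB97M-V/def2-TZVP//B3LYP-D3(BJ)/def2-SVP in the gas phase turned out 11.6 kcal/mol too high.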